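`C[C:5](C)=[CH2:4].C=C(C)[CH2:1][NH2:9]`

By how much, and in which direction, is the barrier of the step below corrected between two kinds of energy, and what margin does a further step of its class need? The ring of six reacting atoms in which the bonds change, present at the saddle point, holds C1, H1, C5, C4, H9 and N9 of the reaction `C[C:5](C)=[CH2:4].C=C(C)[CH2:1][NH2:9]>>[H]/[N:9]=[CH:1]/C(=C)C.C[CH:5](C)[CH3:4]`. This step is classed by the bonds that change in it: two carbon-hydrogen bonds form, a carbon-hydrogen bond breaks, a hydrogen-nitrogen bond breaks, a carbon-nitrogen single bond becomes a double bond and a carbon-carbon double bond becomes a single bond; the other members are steps that start from two molecules, taken from a public data set and computed anew, that share this pattern. For the class it counts which bonds change and which of them share an atom, nothing else in the molecules; no member has more than 10 non-hydrogen atoms. One molecule, `C[C:5](C)=[CH2:4]`, is isobutene: C5 bears two methyl groups and is doubly bonded to C4, a methylene end. The other, `C=C(C)[CH2:1][NH2:9]`, is a primary amine. Its C1 bears H1, a second hydrogen, the isopropenyl group and N9, and its N9 bears H9 and a second hydrogen. On the carbon side of the amine, H1-C1 breaks and C5-H1 forms. On the nitrogen side, H9-N9 breaks and C4-H9 forms. C1-N9 rises to a double bond, and C5-C4 drops to a single bond. One product is the imine `[H]/[N:9]=[CH:1]/C(=C)C`, in which C1 bears one hydrogen and N9 bears one hydrogen. The other is isobutane, `C[CH:5](C)[CH3:4]`, in which C5 bears the former H1 and C4 has become a methyl carbon with the former H9 on it. The two barriers told here count from the separated molecules; in this class two molecules meet at the saddle point; all at B3LYP-D3(BJ)/def2-SVP, geometries and harmonic frequencies too, as ideal gases at 298.15 K and 1 atm each. The Gibbs free energy of activation is the electronic barrier plus the changes in zero-point energy and thermal enthalpy, plus the entropy term, which is minus the temperature times the change in entropy. The electronic barrier of this step, 32.1 kcal/mol, becomes 41.3 kcal/mol in free energy: the correction amounts to +9.2 kcal/mol. At the saddle point the two partners travel and tumble as one body; the free motion that is lost shows in the entropy term, +12.9 kcal/mol by itself. Counted over 51 of the class's steps, the correction has a median of +8.4 kcal/mol; the middle four fifths reach from +7.5 kcal/mol to +9.2 kcal/mol; the step told here lies at the upper end of that range. For a further step of the class: its electronic barrier plus 8.4 kcal/mol, margin 0.9 kcal/mol: enough in at least four of five counted steps. This step's own sum, 40.5 kcal/mol, misses the computed 41.3 kcal/mol by 0.8 kcal/mol: inside the margin. With the geometries unchanged, a better level, ωB97M-V/def2-TZVP, gives this step an electronic barrier of 42.9 kcal/mol.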